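In the reaction `Br[C:6]#[N+:2][O-:9].CC(=O)/[CH:7]=[CH:8]/Cl>>CC(=O)[C@H:7]1[O:9][N:2]=[C:6](Br)[C@@H:8]1Cl`, a bromine atom sits on C6, the carbon end of the three-atom chain C6, N2, O9, and no other group is attached to that chain. C6 is joined to N2 by a triple bond, N2 carries a formal positive charge and O9 a formal negative charge: `[O-][N+]#CBr` is a nitrile oxide with bromine on its carbon. The partner `CC(=O)/[CH:7]=[CH:8]/Cl` has one carbon-carbon double bond, C8-C7, with one hydrogen on each of its ends. C7 carries an acetyl group, so the double bond stands next to a carbonyl group, and C8 carries a chlorine atom.

Which bonds have to change? The two ends of the chain each meet one carbon of the double bond, and the drawing fixes the pairing: O9 goes to C7, the carbon with the acetyl group, and C6 goes to C8, the carbon with the chlorine. So two bonds form, C6-C8 and O9-C7. None of the drawn bonds breaks. C6-N2 drops to a double bond, C8-C7 drops to a single bond, and O9-N2 is drawn as a single bond on both sides. The product `CC(=O)[C@H:7]1[O:9][N:2]=[C:6](Br)[C@@H:8]1Cl` carries no formal charges. Its ring runs from C7 through O9, N2, C6 and C8 back to C7. Bromine stays on C6, the acetyl group on C7 and the chlorine on C8, and C7 and C8 are now drawn as stereocentres, each still with its hydrogen. Both new bonds belong to this one step. At the saddle point the reacting atoms form a ring of five atoms, and the carbonyl of the acetyl group is s-cis to the reacting double bond.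

Energies are electronic, at B3LYP-D3(BJ)/def2-SVP; the barrier is counted from the complex of the two partners; each number in a solvent rests on single points at the gas-phase geometries and is set against the gas phase; 0.5 kcal/mol or less counts as about the same. The calculation finds a barrier of 11.4 kcal/mol in the gas phase. For acetonitrile, the conductor-like model raises the barrier by 0.4 kcal/mol; SMD lowers it by 0.2 kcal/mol: both count as about the same as in the gas phase. For toluene, the conductor-like model raises the barrier by 0.2 kcal/mol; SMD leaves it unchanged to the tenth of a kcal/mol: both count as about the same as in the gas phase. Between the two solvents in the conductor-like model the barrier differs by 0.2 kcal/mol, which counts as about the same. Charges are IAO charges. The labelled atoms are C6, N2 and O9 of the three-atom chain and C7 and C8 of the alkene double bond; at them C6-C8 and O9-C7 form, C6-N2 drops to a double bond and C8-C7 drops to a single bond. Signs aside, the labelled atoms bear 0.25 e less charge at the transition state than at the reactant end of the path. Of every 100 steps computed alike whose labelled atoms bear over 0.10 e less charge, signs aside, at the transition state, acetonitrile in the conductor-like model lowers the barrier in 31, leaves it about the same in 36 and raises it in 33: this step is one of the 36 with about the same barrier; in SMD acetonitrile leaves this step's barrier about the same.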